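In `Br[C:1]([CH:4]=[C:3]=[O:7])=[O:2].FC(F)(F)[CH:6]=[O:9]>>FC(F)(F)[C@H:6]1[O:2][C:1](Br)=[CH:4][C:3](=[O:7])[O:9]1`, a bromine atom sits on C1 and a trifluoromethyl group sits on C6, each directly on a carbon that changes its bonding. The ketene `[O:7]=[C:3]=[CH:4][C:1](=[O:2])Br` is a short chain: C1 carries the bromine and a double bond to O2, a single bond joins C1 to C4, the one carbon of the chain that bears a hydrogen, and C4 is double-bonded to the ketene carbon C3, which in turn is double-bonded to O7. In the aldehyde `[O:9]=[CH:6]C(F)(F)F`, C6 bears the trifluoromethyl group and a hydrogen, and it is double-bonded to O9. The product `[O:7]=[C:3]1[CH:4]=[C:1](Br)[O:2][C@H:6](C(F)(F)F)[O:9]1` has a ring of six atoms, running C6, O2, C1, C4, C3, O9 and back to C6. The ketene supplies four of these ring atoms and the aldehyde supplies two. Two bonds form to close the ring: O2-C6 joins the oxygen on the bromine-bearing carbon to the aldehyde carbon, and C3-O9 joins the aldehyde oxygen to the ketene carbon. The bromine stays on C1, and no bond to it breaks; in the product, C1 is one end of a double bond to C4. O7 remains outside the ring as the carbonyl oxygen on C3, so C3 and its two oxygens make up an ester group within the ring. C6 ends up bonded to two ring oxygens, the hydrogen and the trifluoromethyl group, and it is a stereocentre as drawn, with one configuration shown.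

Energies are electronic, at B3LYP-D3(BJ)/def2-SVP; the barrier is counted from the complex of the two partners; each number in a solvent rests on single points at the gas-phase geometries and is set against the gas phase; 0.5 kcal/mol or less counts as about the same. The calculation finds a barrier of 7.9 kcal/mol in the gas phase. Acetonitrile raises the barrier by 1.5 kcal/mol in the conductor-like model and raises it by 1.4 kcal/mol in SMD. Toluene raises the barrier by 0.8 kcal/mol in the conductor-like model and raises it by 0.6 kcal/mol in SMD. Of the two solvents in the conductor-like model, acetonitrile gives the higher barrier, by 0.7 kcal/mol. The charges are IAO charges. The labelled atoms as drawn are the carbonyl carbon C1 and its oxygen O2, the chain carbon C4, the ketene carbon C3 and its oxygen O7, and the aldehyde carbon C6 and its oxygen O9: O2-C6 and C3-O9 form, C1-C4 rises to a double bond, and O2-C1, C4-C3 and C6-O9 each drop to a single bond, while O7-C3 is drawn double on both sides. The labelled atoms bear about as much charge, whatever its sign, at the transition state as at the reactant end of the path. Of every 100 steps computed alike whose labelled atoms bear about as much charge, signs aside, at the transition state, acetonitrile in the conductor-like model lowers the barrier in 55, leaves it about the same in 33 and raises it in 12: this step is one of the 12 with the higher barrier; in SMD acetonitrile raises this step's barrier.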